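Bonds to make and break in `C1COC([C:2](=[O:4])[SiH3:1])O1>>C1COC([C:2][O:4][SiH3:1])O1`: Si1-O4 forms, Si1-C2 breaks, and C2-O4 drops to a single bond. The starting molecule is a neutral carbonyl compound: C2 carries its double bond to O4, and its two other bonds go to Si1 and to a ring carbon. O4 has no other partner. Si1 bears three hydrogens besides C2. The ring has five atoms: two oxygens, two methylene carbons joined to each other, and the carbon that holds C2. That ring carbon sits between the two ring oxygens and carries one hydrogen, which puts both ring oxygens one atom away from C2. C2 itself bears no hydrogen. In the product, O4 links C2 to the silyl silicon, and C2 is left with just two bonds, one to O4 and one to the ring carbon.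

Of this reaction's class 48 reactions are computed by us and summarised on a card (the numbers of one class's reactions, counted together); each is, as drawn, a 1,2-shift of silicon from carbon to oxygen in an acylsilane; without exception they start from an acylsilane with three hydrogens or three methyl groups on silicon, or an acetylsilane with two hydrogens and a carbon group on silicon. At ωB97M-V/def2-TZVP//B3LYP-D3(BJ)/def2-SVP in the gas phase, all energies are electronic; a barrier counts from the minimum at the reactant end of the path. The barriers on the card centre on a median of 29.3 kcal/mol and, for eight of ten, stay between 27.7 kcal/mol and 30.5 kcal/mol. The card checks itself: one member is left out and estimated by the median of the rest, and so each in turn; the mean miss is 0.9 kcal/mol, and 85% of the members are met within two kcal/mol. For this reaction, left out of the count, the card says 29.3 kcal/mol. For this reaction the calculation gives a barrier of 33.1 kcal/mol. Of the card's barriers eight in ten fill a range, and this one lies over its upper end. The estimate is 3.8 kcal/mol too low; this miss is larger than the card's mean error, 0.9 kcal/mol. At the saddle point, Si1-O4 measures 1.81 Å to 1.89 Å in eight of ten of the card's reactions, 1.84 Å by the card's estimate and 1.84 Å in the calculation; Si1-C2 measures 2.04 Å to 2.09 Å in eight of ten of the card's reactions, 2.06 Å by the card's estimate and 2.05 Å in the calculation.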